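`O=[C:4]=[CH:6][CH:5]=[CH2:8]`

Bonds to make: C6-C8 and C5-C4, in `O=[C:4]=[CH:6][CH:5]=[CH2:8]>>O=[C:4]1[CH:6]2[CH2:8][CH:5]12`. The steps classed with this one are steps that start from one molecule, taken from a public data set and computed anew; they share one pattern of bonds with it: two carbon-carbon bonds form and two carbon-carbon double bonds become single bonds. The sorting looks at the changing bonds and at which of them share an atom, at nothing beyond in the molecule; the members hold up to 9 non-hydrogen atoms.

Reactant first: vinylketene, a neutral open chain of four carbons, running C4, C6, C5, C8, with one oxygen on C4. C4 is the ketene carbon: it bears no hydrogen and has one double bond to the oxygen and another to C6. C6 bears one hydrogen and is joined to C5 by a single bond. C5 also bears one hydrogen and has a double bond to C8, the methylene end of the chain. Each new bond spans one atom of that chain: C6-C8 closes across C5, and C5-C4 closes across C6. C6-C4 drops to a single bond, and C5-C8 drops to a single bond. What comes out is bicyclic, two three-membered rings sharing the C6-C5 bond, with C4 as the third atom of one ring and C8 as the third atom of the other. C4 is now a ring carbonyl carbon, C8 a ring methylene, and C5 and C6 each bear one hydrogen and three ring bonds.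

In this class one molecule passes through the saddle point; level, geometries and harmonic frequencies: B3LYP-D3(BJ)/def2-SVP, gas phase; both barriers count from the minimum at the reactant end of the path. A barrier with zero-point energy is the electronic barrier plus the change in the energy that vibrations retain at absolute zero. This step's barrier: 66.4 kcal/mol in electronic energy, 64.8 kcal/mol with zero-point energy; the correction is -1.6 kcal/mol. 45 steps counted for the class: a median correction of -1.7 kcal/mol, four in five between -2.5 kcal/mol and -0.2 kcal/mol; this step's correction lies inside that range. Taking 1.7 kcal/mol off the electronic barrier of each of these steps gave the one with zero-point energy to within 1.5 kcal/mol in at least four cases in five: the margin to keep. Tried on this step: 66.4 kcal/mol with 1.7 kcal/mol taken off comes to 64.7 kcal/mol; the calculation gives 64.8 kcal/mol: 0.1 kcal/mol off, inside the margin.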